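`C/[C:2]([CH3:3])=[CH:1]/[CH:7]=[N:4]/c1cc(F)cc(F)c1>>C[C:2](=[CH2:3])/[CH:1]=[CH:7]\[NH:4]c1cc(F)cc(F)c1`

`C/[C:2]([CH3:3])=[CH:1]/[CH:7]=[N:4]/C1CC1>>C[C:2](=[CH2:3])/[CH:1]=[CH:7]\[NH:4]C1CC1`

Each of the two reactions drawn here, read from left to right, is a [1,5] sigmatropic shift of hydrogen from a methyl group, cis to the imine carbon and facing the lone pair of nitrogen, to the nitrogen of a 1-azadiene, giving a dienamine.

The 3,5-difluorophenyl member and the cyclopropyl member share the same reacting chain. In each reactant, the imine carbon C7 is doubly bonded to N4 and singly bonded to C1. C1 is doubly bonded to C2, and C2 carries two methyl groups. One of these methyl groups contains C3, which holds H3. In each reaction, H3-C3 breaks and H3-N4 forms in the same step. C3-C2 rises to a double bond, C2-C1 drops to a single bond, C1-C7 rises to a double bond, and C7-N4 drops to a single bond. The second methyl group on C2 stays as drawn.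

The one group that is changed sits directly on N4, an atom that gains a bond in the reaction. In the 3,5-difluorophenyl member, N4 bears a six-membered benzene ring with fluorine at both positions meta to N4. In the cyclopropyl member, N4 bears a three-membered carbon ring. In each product, C3 is a methylene end on C2, and N4 bears the former H3 beside its group.

The two barriers have the same kind of zero: the reactant at its lowest located minimum; the barriers are given in electronic energy, in the gas phase; a gap is called only where it is larger than 1.0 kcal/mol; both levels use one set of geometries, optimised at B3LYP-D3(BJ)/def2-SVP.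

For the 3,5-difluorophenyl member the barrier at B3LYP-D3(BJ)/def2-SVP is 25.1 kcal/mol, for the cyclopropyl member it is 28.6 kcal/mol; between the two lies a gap of 3.5 kcal/mol, the 3,5-difluorophenyl member being the lower.

At ωB97M-V/def2-TZVP, the 3,5-difluorophenyl member has a barrier of 29.0 kcal/mol and the cyclopropyl member one of 32.4 kcal/mol: the 3,5-difluorophenyl member has the lower barrier, by 3.4 kcal/mol.

The change from B3LYP-D3(BJ)/def2-SVP to ωB97M-V/def2-TZVP moves the 3,5-difluorophenyl member's barrier by +3.9 kcal/mol and the cyclopropyl member's by +3.8 kcal/mol; the cyclopropyl member's barrier less the 3,5-difluorophenyl member's makes a gap of +3.5 kcal/mol before the change and of +3.4 kcal/mol after, a move of 0.1 kcal/mol.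

Over 59 counted pairs, made of 47 reactions of this class, 3.9 kcal/mol is the median size of a barrier's move and 0.3 kcal/mol that of a gap's; eight of ten gaps move by 0.8 kcal/mol or less; among the 44 pairs with a called gap at B3LYP-D3(BJ)/def2-SVP the order is the same at ωB97M-V/def2-TZVP for 39, the other way round for none and too close to call for 5; the count takes in this pair too.

Turning to a further pair of the class, what the gap is at B3LYP-D3(BJ)/def2-SVP serves as the estimate at ωB97M-V/def2-TZVP, and eight of ten stay within 0.8 kcal/mol of that; the barriers themselves move at least twice as far: 3.9 kcal/mol in the median against 0.3 kcal/mol; none of these numbers says how accurate either level is.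

Worked on this pair: a move of 0.1 kcal/mol, within the allowance of 0.8 kcal/mol; the pair's order holds: the 3,5-difluorophenyl member has the lower barrier at B3LYP-D3(BJ)/def2-SVP and at ωB97M-V/def2-TZVP.

How often such an estimate holds was counted on some computed cases of the class; for further cases it may hold less often.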